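Two bonds have to be made in `COC(=O)[c:7]1[n:5][n:2][cH:4][n:3][n:1]1.CC[C:11]#[CH:6]>>CC[C:11]1=[CH:6][C@@H:4]2[N:2]=[N:5][C@@:7]1(C(=O)OC)[N:1]=[N:3]2`: C7-C11 and C4-C6. Look at the ring on the left. C7 carries the ester group, C4 carries a hydrogen, and the four nitrogens fill the other positions. C7 and C4 stand opposite each other, with N1 and N3 on one side of the ring and N5 and N2 on the other. Now look at the alkyne: C11 carries the ethyl group and C6 a hydrogen.

What else changes in the drawing? C7-N1 and C7-N5 drop to a single bond each, and so do N3-C4 and N2-C4. N1-N3 and N5-N2 each rise to a double bond, and C11-C6 drops to a double bond. Three two-atom bridges now span C7 and C4.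

The step drawn here, read from left to right, is a Diels-Alder reaction of an azine with an alkyne.

So what number do you write down for the barrier of this step? From which starting point do you count it? At which level of theory do you compute it? How far does the number move when either choice changes?

Unless something else is named, an energy here is an electronic energy at ωB97M-V/def2-TZVP on geometries from B3LYP-D3(BJ)/def2-SVP in the gas phase and a barrier is counted from the separated molecules. For this step the calculation gives a 14.3 kcal/mol barrier at ωB97M-V/def2-TZVP//B3LYP-D3(BJ)/def2-SVP in the gas phase, in electronic energy, above the separated molecules.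

Where else can the count start? The two partners form a complex, and that minimum at the reactant end of the path is a starting point of its own. Taken from there, the same saddle point carries a 21.6 kcal/mol barrier at ωB97M-V/def2-TZVP//B3LYP-D3(BJ)/def2-SVP in the gas phase, in electronic energy, above the complex of the two partners.

What do the two starting points look like at the level that supplied the geometries? Counted from the complex of the two partners the barrier in electronic energy at B3LYP-D3(BJ)/def2-SVP in the gas phase is 10.0 kcal/mol higher than counted from the separated molecules. The depth of the complex is no sharp number here: in a double-zeta basis close partners borrow each other's basis functions, and that lowers both the complex and the transition state by a few kcal/mol against the separated molecules.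

Now turn to the second question. Keep every geometry as it stands and change the method alone. On the geometries optimised at B3LYP-D3(BJ)/def2-SVP, the saddle point's and those of the minima on both sides, the barrier in electronic energy above the separated molecules in the gas phase comes to 9.1 kcal/mol at B3LYP-D3(BJ)/def2-SVP, 16.9 kcal/mol at B3LYP/6-31G(d), 12.2 kcal/mol at M06-2X/6-311+G(d,p), 10.6 kcal/mol at M06-2X/6-31G(d) and 14.3 kcal/mol at ωB97M-V/def2-TZVP.

How far does each level stand from the one that made the geometries? With B3LYP-D3(BJ)/def2-SVP as the reference, B3LYP/6-31G(d)//B3LYP-D3(BJ)/def2-SVP gives a barrier, counted from the separated molecules, that is 7.8 kcal/mol higher, in electronic energy in the gas phase. Next, with B3LYP-D3(BJ)/def2-SVP as the reference, M06-2X/6-311+G(d,p)//B3LYP-D3(BJ)/def2-SVP gives a barrier, counted from the separated molecules, that is 3.1 kcal/mol higher, in electronic energy in the gas phase. Then, with B3LYP-D3(BJ)/def2-SVP as the reference, M06-2X/6-31G(d)//B3LYP-D3(BJ)/def2-SVP gives a barrier, counted from the separated molecules, that is 1.5 kcal/mol higher, in electronic energy in the gas phase.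

Where does the step lead you in the end? The step has a reaction energy of -32.7 kcal/mol at B3LYP-D3(BJ)/def2-SVP in the gas phase, in electronic energy, between the minima at the two ends of the path. It also has a reaction energy of -34.9 kcal/mol at ωB97M-V/def2-TZVP//B3LYP-D3(BJ)/def2-SVP in the gas phase, in electronic energy, between the minima at the two ends of the path.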